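`C[N+:4](=[CH2:5])[C-:1](C#N)[C:2](C1OCCO1)=[O:8]`

The bonds to be made and broken among C1, C2, N4, C5 and O8 can be read from the drawing: `C[N+:4](=[CH2:5])[C-:1](C#N)[C:2](C1OCCO1)=[O:8]>>C[N:4]1[CH2:5][O:8][C:2](C2OCCO2)=[C:1]1C#N`. The step drawn here, read from left to right, is a ring closure of an acyl azomethine ylide to a 4-oxazoline. The reactant is an open chain with two formal charges on neighbouring atoms: N4 carries the plus charge and C1 the minus charge. N4 bears a methyl group and is double-bonded to the methylene carbon C5. C1 is bonded to N4 and C2 and bears a cyano group. C2 is a ketone carbon, double-bonded to O8, and its other substituent is a dioxolane ring, joined through the ring carbon that lies between the two ring oxygens. The ketone oxygen O8 and the methylene end C5 are the two ends that meet. C5-O8 is the one new bond, and no bond breaks outright. N4-C5 drops to a single bond, C2-O8 drops to a single bond, and C1-C2 rises to a double bond. The product is a neutral five-membered ring of N4, C5, O8, C2 and C1, with C5 now a methylene group between nitrogen and oxygen. The geometries come from B3LYP-D3(BJ)/def2-SVP; the barriers, electronic energies in the gas phase, count from the reactant at its lowest located minimum. 10.5 kcal/mol at B3LYP/def2-SVP, 10.3 kcal/mol at B3LYP-D3(BJ)/def2-SVP: this step's barrier moves by -0.2 kcal/mol between the two. That move has a median of -0.1 kcal/mol in its class (55 steps computed alike) and runs from -0.8 kcal/mol to +0.4 kcal/mol in eight of ten: this step lies inside that span. A small median move, -0.1 kcal/mol: the allowance is what to mind; take the barrier at B3LYP/def2-SVP of a next step computed alike and add the median of its class; the barrier at B3LYP-D3(BJ)/def2-SVP should lie within 0.7 kcal/mol of that: in the class itself that held for eight of ten or more of the steps. By themselves this step's two barriers differ by 0.2 kcal/mol; adding the median gives 10.4 kcal/mol and leaves 0.1 kcal/mol: within the allowance. This step belongs to the 55 steps counted.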